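Let us put on the board what the forecaster could see: the two drawn molecules, the list of bonds that change, the method, and the questions asked. It saw none of the calculation's numbers. We start where it started, with the structures: partner A is `[CH:6]#[N+:7][O-:8]`, which bears C6, N7 and O8, and partner B is `[CH2:1]=[C:3](Cl)C(=O)OC`, which bears C1 and C3. Partner A is a chain of three heavy atoms, with a formal positive charge on N7 and a formal negative charge on O8. In partner B the atom C1 is a plain methylene end, and C3 bears both the chlorine and the methyl ester group. In the product `COC(=O)[C@@:3]1(Cl)[CH2:1][CH:6]=[N:7][O:8]1` these atoms sit in one ring of five: C6-C1 forms and O8-C3 forms. The triple bond C6-N7 drops to a double bond, and the double bond C1-C3 drops to a single bond.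

Now the forecaster's line of thought. The forecaster reasoned that the carbon end of partner A would attack the unsubstituted C1. It argued that chlorine and ester would polarise the alkene toward that end. The oxygen should then close onto C3, which would have to pyramidalise while carrying two heavy substituents. From this the forecaster expected an uneven saddle point, with the carbon-carbon contact the tighter of the two and the carbon-oxygen contact the longer. On the barrier, the forecaster thought that a small dipole and an alkene carrying two withdrawing groups should react easily. Since it pictured incomplete bonding at both ends, the forecaster concluded that the saddle point would come early on the path.

We turn to the optimised saddle point, where the reacting atoms form a ring of five atoms, with the ester carbonyl group s-cis to the C1-C3 double bond. At the carbon end we find a C6-C1 distance of 2.12 Å at the transition state, against a C6-C1 distance of 1.50 Å at the product end of the path. The blind forecast of 2.17 Å for C6-C1 at the transition state was 0.05 Å too long, which counts as a hit. At the oxygen end the same structure has an O8-C3 distance of 2.53 Å, and the finished ring has an O8-C3 distance of 1.41 Å at the product end of the path. On this second contact, the blind forecast of 2.40 Å for O8-C3 at the transition state was 0.13 Å too short, which counts as a hit.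

What moves at the top of the path? The structure carries a single imaginary frequency of 430i cm-1, and within that motion C6-C1 makes up 83% of the stretching of the two forming bonds in the imaginary mode.

How far have the bonds come? A word on definitions beforehand: bond orders are Wiberg bond orders in the IAO basis and charges are IAO charges, at B3LYP-D3(BJ)/def2-SVP. By that measure C6-C1 has covered 34% of the way to its product bond order at the transition state, and O8-C3 has covered 15% of the way to its product bond order. For the pair as a whole, on average the two forming bonds stand at 25% of their change in bond order. As to where the saddle point lies on the path: the blind forecast that the transition state would be early holds: the saddle point is early.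

That leaves the height of the climb, and here we need a convention: barriers are counted from the separated molecules; unless something else is named they are given in electronic energy, in the gas phase, at M06-2X/def2-TZVP//B3LYP-D3(BJ)/def2-SVP. We can take the climb apart at the level of the geometry, where the 15.2 kcal/mol of electronic energy to distort partner A, the 4.2 kcal/mol of electronic energy to distort partner B and the electronic interaction energy of -12.4 kcal/mol between them add up to the barrier of 7.0 kcal/mol in electronic energy above the separated molecules at B3LYP-D3(BJ)/def2-SVP in the gas phase. The refined single point on that same geometry yields a 14.3 kcal/mol barrier in electronic energy above the separated molecules at M06-2X/def2-TZVP//B3LYP-D3(BJ)/def2-SVP in the gas phase. Against that number, the blind forecast of 11.5 kcal/mol for the barrier in electronic energy above the separated molecules at M06-2X/def2-TZVP//B3LYP-D3(BJ)/def2-SVP in the gas phase was 2.8 kcal/mol too low.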